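Start with the groups around the reacting atoms, in the reaction as you see it drawn: `FC(F)(F)/[C:4](=[CH:6]/[C:8](c1ccccc1)=[O:7])[O:2][SiH3:5]>>FC(F)(F)[C:4](/[CH:6]=[C:8](/c1ccccc1)[O:7][SiH3:5])=[O:2]`. As drawn, from left to right, this step is a 1,5-shift of a silyl group between the two oxygens of a silyl enol ether of a 1,3-dicarbonyl compound.

Go along the reactant with me. What does C4 carry? It has a trifluoromethyl group, the oxygen O2 and a double bond to C6. O2 in turn carries the silyl group, whose silicon, Si5, bears three hydrogens. C6 carries one hydrogen and links C4 to C8. And C8? It has a phenyl group and a double bond to O7, so this end of the molecule is a phenyl ketone. Read the five atoms in a row, O2, C4, C6, C8, O7, and you have the chain that joins the two oxygens.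

Which bonds have to change? Take them by their labels. O2-Si5 breaks and O7-Si5 forms, so the silyl group passes from one oxygen to the other. The other four bonds are changes of order along the chain. C4-O2 rises to a double bond, and C6-C4 drops to a single bond. C8-C6 rises to a double bond, and O7-C8 drops to a single bond.

What is new in the product? C4 is now a ketone carbon, holding the trifluoromethyl group and a double bond to O2. C8 now holds the phenyl group, a double bond to C6 and the oxygen O7, and O7 bears the silyl group.

Barriers from the reactant at its lowest located minimum, in electronic energy, in the gas phase, on geometries optimised at B3LYP-D3(BJ)/def2-SVP. The barrier of this step: 6.3 kcal/mol at B3LYP/def2-SVP; 6.0 kcal/mol at B3LYP-D3(BJ)/def2-SVP; the move, -0.3 kcal/mol. That move has a median of -0.3 kcal/mol in its class (100 steps computed alike) and runs from -0.9 kcal/mol to +0.4 kcal/mol in eight of ten: this step lies inside that span. The class's median move, -0.3 kcal/mol, is small: what counts on a next step of this class computed alike is the allowance: the barrier at B3LYP/def2-SVP with the median added came within 0.7 kcal/mol of the barrier at B3LYP-D3(BJ)/def2-SVP in eight of ten or more of these steps. On this step itself 6.3 kcal/mol with the median added gives 6.0 kcal/mol, 0.0 kcal/mol from the 6.0 kcal/mol at B3LYP-D3(BJ)/def2-SVP: within that allowance; taken as it is, the barrier at B3LYP/def2-SVP misses that at B3LYP-D3(BJ)/def2-SVP by 0.3 kcal/mol; this step is one of the 100 steps counted.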